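Notes for later, on this step: `CCN(C(=O)N1CC(O[c:4]2c(C)c(F)c[cH:3][cH:1]2)C1)c1ccc(OC)nc1.F[C:2](F)F>>CCN(C(=O)N1CC(O[C:4]2C(C)=C(F)C=[CH:3][C@@H:1]2[C:2](F)(F)F)C1)c1ccc(OC)nc1`.

The forecaster thought of the trifluoromethyl radical as pyramidal, highly reactive and strongly electrophilic. It reasoned that the fluorines would lower the singly occupied orbital.

This is an addition of a small carbon radical to a carbon of a six-membered aromatic ring.

Reading the drawing: C1 carries a hydrogen and is bonded to C3 and C4, and C4 carries an oxygen. One bond forms, C1-C2, and nothing breaks. In the product C1 holds both that hydrogen and the trifluoromethyl group, C4-C1 and C1-C3 are drawn single, and the unpaired electron is drawn on C4.

The forecaster expected a strong new carbon-carbon bond, and it concluded that the addition should be clearly exothermic with an early transition state. It reasoned that the oxygen on C4 would raise the ring's highest occupied orbital and enrich the ortho position. Polar charge transfer from ring to radical should then lower the barrier further. The methyl group should add slightly to the ring's electron density, and the fluorine was thought to have a minor effect at C1. The forecaster judged the cost to be partial loss of the ring's aromatic character. Weak attraction between the radical and this large substrate should offset part of that cost. The forecaster concluded that the electronic barrier would stay positive. An early transition state should leave the forming C1-C2 bond long, with C1 only slightly pyramidal.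

Now the energies. All is gas phase and electronic energy, with the separated molecules as the zero, save where noted. Geometries and energies come from OrbMol v2, a neural network potential.

The step has a barrier of 2.2 kcal/mol, and the blind forecast of 3.0 kcal/mol for the barrier was 0.8 kcal/mol too high. The overall balance is a -22.8 kcal/mol reaction energy, between the separate, relaxed molecules of the two sides. Only one starting conformer was followed.

Geometry next, beginning with the two ring bonds at the attacked carbon. The calculation has C4-C1 measuring 1.39 Å at the reactant end of the path and C1-C3 measuring 1.39 Å at the reactant end of the path. The saddle point shows C4-C1 measuring 1.42 Å at the transition state and C1-C3 measuring 1.41 Å at the transition state. The third picture has C4-C1 measuring 1.51 Å at the product end of the path and C1-C3 measuring 1.50 Å at the product end of the path.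

For the new bond, the optimised structure has C1-C2 measuring 1.54 Å at the product end of the path. The remaining value for this bond is C1-C2 measuring 2.17 Å at the transition state, and the forecast of 2.32 Å for C1-C2 was 0.15 Å too long. The potential was trained to reproduce ωB97M-V/def2-TZVPD. The energy of the separated reactants was raised by four tenths of a kcal/mol, a correction fitted to DFT on steps of this kind.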